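Start with what sits on the reacting atoms. In `COC(=O)O[CH:10]=[CH2:3]` the double bond C3-C10 is terminal: C3 is a plain methylene end, and C10 carries one hydrogen and an oxygen that belongs to a methyl carbonate group. The partner `C[C:9](=[O:6])[O:5][OH:4]` is a peracid with a methyl group on C9; its outer oxygen O4 bears H4 and is tied to O5. To reach `COC(=O)O[C@H:10]1[CH2:3][O:4]1` and `C[C:9](=[O:5])[OH:6]`, C3-O4 and C10-O4 form, O4-O5 breaks, O4-H4 breaks and H4-O6 forms. C3-C10 drops to a single bond and becomes one side of a three-membered ring, while C9-O6 drops to a single bond and C9-O5 rises to a double bond.

The forecaster pictured one single oxygen transfer, in which H4 would move across so that the acid leaves neutral. The forecaster reasoned that the lone pair of the oxygen on C10 is drawn into the carbonate carbonyl, so that the alkene should behave like an ordinary terminal one. It reasoned that the peracid seeks electrons, so the climb should lie near or a little above that of an unactivated terminal alkene. For the energy released, the forecaster argued that a weak oxygen-oxygen bond and a pi bond would be traded for two strong carbon-oxygen bonds and a stable acid. It thought that the small ring and its acyloxy group would take something back.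

Before any energy, the convention: barriers are counted from the separated molecules; unless something else is named they are given in electronic energy, in the gas phase, at ωB97M-V/def2-TZVP//B3LYP-D3(BJ)/def2-SVP. For this saddle point the calculation finds a barrier in electronic energy above the separated molecules at ωB97M-V/def2-TZVP//B3LYP-D3(BJ)/def2-SVP in the gas phase that comes to 27.6 kcal/mol. The blind forecast of 19.0 kcal/mol for the barrier in electronic energy above the separated molecules at ωB97M-V/def2-TZVP//B3LYP-D3(BJ)/def2-SVP in the gas phase was 8.6 kcal/mol too low. On the energy between the two sides, the blind forecast of -52.0 kcal/mol for the reaction energy in electronic energy between the separate, relaxed molecules of the two sides at ωB97M-V/def2-TZVP//B3LYP-D3(BJ)/def2-SVP in the gas phase was 1.6 kcal/mol too low, which counts as a hit.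

The same saddle point can be quoted in other kinds of energy. With vibrations in their ground state counted in, going from electronic energy to electronic energy with zero-point energy at B3LYP-D3(BJ)/def2-SVP in the gas phase moves the barrier, counted from the separated molecules, by 0.1 kcal/mol, which counts as about the same. The enthalpy of activation is the heat content of the saddle point minus that of the starting molecules, thermal terms included. Here going from electronic energy to enthalpy at B3LYP-D3(BJ)/def2-SVP in the gas phase moves the barrier, counted from the separated molecules, by 0.2 kcal/mol, which counts as about the same. The next kind is the free energy, and going from electronic energy to free energy (harmonic, 1 atm) at B3LYP-D3(BJ)/def2-SVP in the gas phase raises the barrier, counted from the separated molecules, by 11.8 kcal/mol. With the other handling of the low modes the optimised structures yield a barrier in free energy (low modes after Grimme, 1 atm) above the separated molecules at ωB97M-V/def2-TZVP//B3LYP-D3(BJ)/def2-SVP in the gas phase that comes to 40.6 kcal/mol. Changing the standard state as well leaves a barrier in free energy (low modes after Grimme, 1 M) above the separated molecules at ωB97M-V/def2-TZVP//B3LYP-D3(BJ)/def2-SVP in the gas phase that comes to 38.7 kcal/mol.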